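`FC(F)(F)[C:9]#[N+:4][S-:1].C[C:5](C)=[N:7]CC#N`

Start with what you can read off the drawing: a trifluoromethyl group sits on C9, two methyl groups sit on C5, and a methylene carrying a cyano group sits on N7, as you see here: `FC(F)(F)[C:9]#[N+:4][S-:1].C[C:5](C)=[N:7]CC#N>>C[C:5]1(C)[S:1][N:4]=[C:9](C(F)(F)F)[N:7]1CC#N`. The step drawn here, read from left to right, is a 1,3-dipolar cycloaddition of a nitrile sulfide to an imine.

What are the two molecules on the left? In the nitrile sulfide, C9 is triple-bonded to N4, which carries a formal positive charge, and N4 is bonded to S1, which carries a formal negative charge. In the imine, C5 is double-bonded to N7, and neither atom carries a formal charge. And on the right? You have one molecule with no formal charges, a five-membered ring of S1, N4, C9, N7 and C5. Which bonds are new? There are two: C9-N7 forms between the carbon of the nitrile sulfide and the imine nitrogen, and S1-C5 forms between its sulfur and the imine carbon. Which bonds are gone? One of the three bonds between C9 and N4 is lost, and C9-N4 drops to a double bond. One of the two bonds between N7 and C5 is lost as well, and N7-C5 drops to a single bond. In the product, C5 has four single bonds and N7 has three.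

The comparison is of electronic energies in the gas phase; both levels are run on one set of geometries, from B3LYP-D3(BJ)/def2-SVP; reaction energies are differences between the separate, relaxed molecules of the two sides. From B3LYP-D3(BJ)/def2-SVP to B3LYP-D3(BJ)/def2-TZVP this step's reaction energy goes from -48.6 kcal/mol to -41.8 kcal/mol: a shift of +6.8 kcal/mol. Within the class, over 69 counted steps, the median shift is +5.1 kcal/mol and eight of ten fall between +3.6 kcal/mol and +6.6 kcal/mol; this step, one of those counted, lies over that span. With a further step of this class in hand, add 5.1 kcal/mol to its reaction energy at B3LYP-D3(BJ)/def2-SVP to estimate the one at B3LYP-D3(BJ)/def2-TZVP, with a margin of 1.5 kcal/mol, that span's farthest reach from its median; what the margin covers is the shift's spread among the counted steps, not the error of either level. On this step: -48.6 kcal/mol plus 5.1 kcal/mol gives -43.5 kcal/mol; the calculation at B3LYP-D3(BJ)/def2-TZVP has -41.8 kcal/mol; the difference, 1.7 kcal/mol, is outside the margin. This step's reaction energy is better taken from ωB97M-V/def2-TZVP, which on the same geometries gives -53.3 kcal/mol.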